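`CC(C)/[CH:2]=[S+:5]/[O-:6].FC(F)(F)[C:9]#[CH:4]`

Bonds to make and change: C2-C9 forms and O6-C4 forms in the same step, while C2-S5 drops to a single bond and C9-C4 drops to a double bond. Nothing on the drawing breaks outright. The whole reaction, labels included: `CC(C)/[CH:2]=[S+:5]/[O-:6].FC(F)(F)[C:9]#[CH:4]>>CC(C)[C@H:2]1[S:5][O:6][CH:4]=[C:9]1C(F)(F)F`.

Now the molecules. One is `CC(C)/[CH:2]=[S+:5]/[O-:6]`. Its carbon C2 carries one hydrogen and an isopropyl group, and a double bond joins it to S5. S5 has a formal plus charge and holds O6, which has a formal minus charge. The isopropyl group is drawn trans to O6 across the carbon-sulfur double bond, which puts the hydrogen on C2 on the same side as O6.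

The other molecule is the alkyne `FC(F)(F)[C:9]#[CH:4]`. Its triple bond joins C9, which bears the trifluoromethyl group, to C4, the terminal carbon, which bears a hydrogen. The substituted alkyne carbon therefore ends up attached to the carbon of the other molecule, and the terminal alkyne carbon to its oxygen. At the transition state the reacting atoms form a ring of five atoms.

The product is `CC(C)[C@H:2]1[S:5][O:6][CH:4]=[C:9]1C(F)(F)F`. Going round its ring of five atoms: C2, S5, O6, C4, C9, then back to C2. S5 and O6 are neighbours in the ring, and both are drawn with no charge. C2 is a saturated ring carbon with its hydrogen and the isopropyl group, and it is a stereocentre, drawn with one defined configuration. C9 still bears the trifluoromethyl group and C4 still bears its hydrogen, and the ring's double bond joins these two carbons. The isopropyl and trifluoromethyl groups therefore stand on neighbouring ring carbons, C2 and C9, and O6 is attached to the alkene carbon C4.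

This reaction's class has a card, which rests on 49 reactions of our own computing; each is, as drawn, a 1,3-dipolar cycloaddition of a sulfine (a thiocarbonyl oxide) to an alkyne, and has a path that joins its two ends; all of them are computed here along the path that bonds the substituted carbon of the alkyne to the carbon end of the dipole, and vary in the group trans to the oxygen on the thiocarbonyl S-oxide's hydrogen-bearing carbon and in the group on the triple bond. A barrier counts from the separated molecules; all energies are electronic, at ωB97M-V/def2-TZVP//B3LYP-D3(BJ)/def2-SVP in the gas phase. The card's barriers have a median of 16.8 kcal/mol; eight of ten lie between 14.8 kcal/mol and 23.4 kcal/mol. How far such an estimate carries, the members show: left out in turn and given the median of the others, they are missed by 2.6 kcal/mol on the mean; for 53% of them the estimate lies within two kcal/mol. The card's estimate for this reaction, made without it, comes to 16.9 kcal/mol. Calculated, the barrier is 16.2 kcal/mol. Against the card's middle eight tenths this barrier lies inside the span. The estimate came out 0.7 kcal/mol too high, a miss smaller than the card's mean error of 2.6 kcal/mol. At the saddle point, C2-C9 measures 2.29 Å to 2.43 Å in eight of ten of the card's reactions, 2.35 Å by the card's estimate and 2.35 Å in the calculation; O6-C4 measures 1.92 Å to 2.09 Å in eight of ten of the card's reactions, 2.02 Å by the card's estimate and 2.03 Å in the calculation. Judged by how far the bond changes have come, the transition state is early.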